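Put yourself in the forecaster's seat, with nothing but two drawn molecules in front of you. The forecaster thought at once of a cycloaddition in which a chlorinated five-membered ring diene would meet an alkene that carries a cyano group and a chlorine. You can read the rest off the drawings. Partner A is `Cl[C:6]1=[CH:1][CH:9]=[CH:4]C1`, which bears C1, C4, C6 and C9, and partner B is `N#C/[CH:7]=[CH:3]/Cl`, which bears C3 and C7. The chlorine of partner A stands on C6, a terminal carbon of the diene. In partner B the cyano group stands on C7 and the chlorine on C3. Two bonds form, C6-C7 and C4-C3, and they close a bicyclic product, `N#C[C@@H:7]1[C@@H:3](Cl)[C@H:4]2[CH:9]=[CH:1][C@:6]1(Cl)C2`, in which C6 has become a quaternary carbon that still bears its chlorine. Inside the diene, C6-C1 and C9-C4 each drop to a single bond, C1-C9 rises to a double bond, and C7-C3 of the alkene drops to a single bond.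

How did the reasoning go from there? The forecaster reasoned that the cyano group would activate the alkene as a strong acceptor. It thought that the chlorine on the diene would do little for the reactivity of the diene. From these two thoughts the forecaster expected a barrier of the kind that goes with a moderately activated pair. On the geometry, the forecaster argued that C6-C7 should be the more polarized pairing and that it should therefore be the shorter contact at the saddle point. It reasoned that C4-C3 should trail at a greater distance, because the chlorine-bearing carbon of the alkene was mistakenly thought to be the less activated end, when that carbon, β to the cyano group, is in fact the more electrophilic one. The forecaster pictured both contacts as still beyond their final lengths, with a diene that would have flattened only a little (a mistake, since this ring starts flat and puckers as it reacts), and it concluded that the transition state should be early.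

Now to the optimised structure. The reacting atoms form a ring of six atoms at the saddle point, and the approach is exo. What is the separation at the chlorine-bearing end of the diene? The saddle point has a C6-C7 distance of 2.42 Å at the transition state. For this contact, the forecast of 2.15 Å for C6-C7 was 0.27 Å too short. And the other end? There you find a C4-C3 distance of 2.09 Å. The forecast of 2.35 Å for C4-C3 was 0.26 Å too long. For scale, the same two atom pairs end the journey with a C6-C7 distance of 1.58 Å at the product end of the path and a C4-C3 distance of 1.56 Å.

How far have the bonds come in electronic terms? A word on definitions: the charges are IAO charges and the bond orders are of Wiberg's kind, in the IAO basis, at B3LYP-D3(BJ)/def2-SVP. On that measure, C6-C7 stands at 28% of its change in bond order at the transition state, and C4-C3 stands at 46% of its change in bond order. Averaging the pair, the two forming bonds have made 37% of their change in bond order on average. On the position of the saddle point along the path, the blind forecast that the transition state would be early holds: the transition state is early. You may also ask where the electrons go: partner A has given up 0.18 e of charge at the transition state, and partner B has taken up 0.18 e of charge at the transition state.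

That leaves the energies, and the convention comes before them: barriers are counted from the separated molecules; unless something else is named they are given in electronic energy, in the gas phase, at ωB97M-V/def2-TZVP//B3LYP-D3(BJ)/def2-SVP. The product side is reached with a -31.8 kcal/mol reaction energy in electronic energy between the separate, relaxed molecules of the two sides at ωB97M-V/def2-TZVP//B3LYP-D3(BJ)/def2-SVP in the gas phase. How high is the climb? The calculation finds a barrier in electronic energy above the separated molecules at ωB97M-V/def2-TZVP//B3LYP-D3(BJ)/def2-SVP in the gas phase that comes to 16.4 kcal/mol. As to that height, the blind forecast of 18.5 kcal/mol for the barrier in electronic energy above the separated molecules at ωB97M-V/def2-TZVP//B3LYP-D3(BJ)/def2-SVP in the gas phase was 2.1 kcal/mol too high.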